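`C[O:9][C:1][CH2:2]F`

Look at the two reacting carbons, and you find a methoxy group, bound through O9, on C1 and a fluorine on its neighbour C2: `C[O:9][C:1][CH2:2]F>>C[O:9]/[CH:1]=[CH:2]\F`. The step drawn here, read from left to right, is a 1,2-shift of hydrogen in a singlet carbene. What is the molecule on the left? It is a carbene: C1 has two neighbours, O9 and C2, and carries no hydrogen, while C2 carries the fluorine and two hydrogens, one of them H2. And the molecule on the right? It is an alkene, with the methoxy group at one end of the double bond and the fluorine at the other. There C1 is bonded to O9, C2 and the former H2, and C2 holds the fluorine and one hydrogen. What happens to H2? It passes from C2 to C1: H2-C1 forms and H2-C2 breaks. Which bond between the carbons changes? C2-C1 rises to a double bond. The comparison is of electronic energies in the gas phase; a reaction energy is the difference between the reactant and the product, each at its lowest located minimum; both levels are run on one set of geometries, from B3LYP-D3(BJ)/def2-SVP. This step's reaction energy reads -46.2 kcal/mol at B3LYP-D3(BJ)/def2-SVP and -42.9 kcal/mol at ωB97M-V/def2-TZVP; that is a shift of +3.3 kcal/mol. Among the 117 steps counted for this class, the shift has a median of +3.7 kcal/mol, eight of ten from +2.6 kcal/mol to +5.4 kcal/mol; this step, one of those counted, lies inside that span. As to a further step of the class, the class's rule gives that step's reaction energy at ωB97M-V/def2-TZVP as the one at B3LYP-D3(BJ)/def2-SVP plus 3.7 kcal/mol, usually to within 1.7 kcal/mol, that span's farthest reach from its median; the margin tells how well the one level can stand in for the other in this class, not how accurate either is. Applied to this step, the rule turns -46.2 kcal/mol into -42.5 kcal/mol (plus 3.7 kcal/mol), against -42.9 kcal/mol at ωB97M-V/def2-TZVP; the two values lie 0.4 kcal/mol apart, inside the margin.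

How often such an estimate holds was counted on some computed cases of the class; for further cases it may hold less often.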